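`COC(=O)c1ccc([CH2:7][CH2:5][O:9][CH:6]=[O:3])cc1>>COC(=O)c1ccc([CH:7]=[CH2:5])cc1.[O:9]=[CH:6][OH:3]`

`CC(=O)N(C)[CH2:7][CH2:5][O:9][CH:6]=[O:3]>>CC(=O)N(C)[CH:7]=[CH2:5].[O:9]=[CH:6][OH:3]`

The two reactions drawn here belong to one class: read from left to right, each is an ester pyrolysis (syn elimination of an acid from a carboxylic or carbonic ester).

What stays the same in the 4-(methoxycarbonyl)phenyl member and the acetyl(methyl)amino member is the formate end and the chain of two carbons that carries it. C6 is the formyl carbon, double-bonded to O3 and single-bonded to O9. O9 links it to C5, a methylene carbon, and C5 is joined to C7, a second methylene carbon that holds H7. In both reactions O3 takes H7 from C7: H7-O3 forms, H7-C7 breaks, and C5-O9 breaks. C7-C5 rises to a double bond, O9-C6 rises to a double bond, and C6-O3 drops to a single bond. The reacting atoms H7, O3, C6, O9, C5 and C7 form a ring of six atoms at the transition state.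

The one group that is changed sits directly on C7, an atom that gives up its bond to H7. In the 4-(methoxycarbonyl)phenyl member, C7 carries a benzene ring, attached through a ring carbon, with a methyl ester on the ring position opposite that carbon. In the acetyl(methyl)amino member, C7 carries an amide nitrogen, which also bears a methyl group and an acetyl group. No bond inside either group forms or breaks as drawn. Each reaction gives formic acid, which holds O9, C6, O3 and H7, and an alkene with its double bond at C7-C5 and the changed group still on C7.

One set of geometries, from B3LYP-D3(BJ)/def2-SVP, serves both levels; either member's barrier starts from the reactant at its lowest located minimum; all barriers here are electronic energies in the gas phase; no lower barrier is named where the two lie within 1.0 kcal/mol.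

The 4-(methoxycarbonyl)phenyl member's barrier stands at 51.3 kcal/mol and the acetyl(methyl)amino member's at 59.6 kcal/mol at M06-2X/def2-TZVP: the 4-(methoxycarbonyl)phenyl member has the lower barrier, by 8.3 kcal/mol.

At ωB97M-V/def2-TZVP the barrier is 49.8 kcal/mol for the 4-(methoxycarbonyl)phenyl member and 56.9 kcal/mol for the acetyl(methyl)amino member; the 4-(methoxycarbonyl)phenyl member's is the lower by 7.1 kcal/mol.

The barriers move by -1.5 kcal/mol for the 4-(methoxycarbonyl)phenyl member and by -2.7 kcal/mol for the acetyl(methyl)amino member between M06-2X/def2-TZVP and ωB97M-V/def2-TZVP; taken as the acetyl(methyl)amino member's barrier less the 4-(methoxycarbonyl)phenyl member's, the gap is +8.3 kcal/mol at M06-2X/def2-TZVP and +7.1 kcal/mol at ωB97M-V/def2-TZVP, a move of 1.2 kcal/mol.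

Over 154 counted pairs, made of 164 reactions of this class, a gap moves by 0.3 kcal/mol in the median where a barrier moves by 2.5 kcal/mol (sizes alone), and by 0.8 kcal/mol or less in eight pairs of ten; 100 of the pairs have a gap that is called at M06-2X/def2-TZVP: at ωB97M-V/def2-TZVP the order is kept in 98 of these, turned round in none and too close to call in 2; the count takes in this pair too.

With a further pair of the class in view, the gap at ωB97M-V/def2-TZVP is estimated as the gap at M06-2X/def2-TZVP, plus or minus 0.8 kcal/mol in eight cases of ten; a single barrier is another matter: its median move, 2.5 kcal/mol, is at least twice the gap's, 0.3 kcal/mol; the 0.8 kcal/mol comes from the spread of the gaps' moves and says nothing of the error of either level.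

This pair's gap moves by 1.2 kcal/mol, beyond the allowance of 0.8 kcal/mol; and the order stands: the lower barrier is the 4-(methoxycarbonyl)phenyl member's at M06-2X/def2-TZVP and at ωB97M-V/def2-TZVP.

How often such an estimate holds was counted on some computed cases of the class; for further cases it may hold less often.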